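The bonds that have to change can be read off `O=C1CC[N+:1](=[CH2:9])[N-:6]1.C1CC1[N:2]=[CH2:8]>>O=C1CC[N:1]2[CH2:9][CH2:8][N:2](C3CC3)[N:6]12`. C9-C8 forms and N6-N2 forms, and those are the two new bonds. C9-N1 drops to a single bond, and C8-N2 drops to a single bond. In `[CH2:9]=[N+:1]1CCC(=O)[N-:6]1`, a five-membered ring carries a positive formal charge on N1 and a negative one on N6, with the ring carbonyl next to N6 and a methylene end, C9, on N1. The imine `[CH2:8]=[N:2]C1CC1` has C8 as its methylene end and a cyclopropyl group on N2. In `O=C1CC[N:1]2[CH2:9][CH2:8][N:2](C3CC3)[N:6]12`, N1 and N6 stay bonded to each other, and N1, C9, C8, N2 and N6 close a new five-membered ring beside the old one, with both formal charges gone. As drawn, from left to right, this step is a 1,3-dipolar cycloaddition of an azomethine imine to an imine. This way round is computed here as a rival to the other one; whether partners of these two kinds take it in an experiment is not said here.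

We take the endo saddle point of this path, with the cyclopropyl group on N2 pointing to the side of N1. This structure and the minima on both sides are optimised at B3LYP-D3(BJ)/def2-SVP, and every other level here is a single point on those structures. How high is the barrier at each level? What reaction energy does each one give? And how far does each barrier stand from the number at the level of the optimisation?

Energies are given in electronic energy at B3LYP-D3(BJ)/def2-SVP in the gas phase, unless something else is named, and a barrier is counted from the separated molecules. For the saddle point, the calculation starts us with a barrier in electronic energy above the separated molecules at B3LYP-D3(BJ)/def2-SVP in the gas phase that comes to 15.9 kcal/mol. Our list of single points opens with a barrier in electronic energy above the separated molecules at M06-2X/6-31G(d)//B3LYP-D3(BJ)/def2-SVP in the gas phase that comes to 18.4 kcal/mol. Changing only the basis set, we have a barrier in electronic energy above the separated molecules at M06-2X/def2-TZVP//B3LYP-D3(BJ)/def2-SVP in the gas phase that comes to 23.6 kcal/mol. Another functional, on the basis set of the optimisation, brings a barrier in electronic energy above the separated molecules at ωB97X-D/def2-SVP//B3LYP-D3(BJ)/def2-SVP in the gas phase that comes to 17.7 kcal/mol. The list closes with a barrier in electronic energy above the separated molecules at ωB97X-D/def2-TZVP//B3LYP-D3(BJ)/def2-SVP in the gas phase that comes to 21.8 kcal/mol.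

Now the two ends of the step, with the bicyclic product on one side and the separated partners on the other. We begin again at home, with a reaction energy in electronic energy between the separate, relaxed molecules of the two sides at B3LYP-D3(BJ)/def2-SVP in the gas phase that comes to -17.1 kcal/mol. The next entry on the board is a reaction energy in electronic energy between the separate, relaxed molecules of the two sides at M06-2X/6-31G(d)//B3LYP-D3(BJ)/def2-SVP in the gas phase that comes to -22.3 kcal/mol. Beneath it we write a reaction energy in electronic energy between the separate, relaxed molecules of the two sides at M06-2X/def2-TZVP//B3LYP-D3(BJ)/def2-SVP in the gas phase that comes to -15.9 kcal/mol. Then comes a reaction energy in electronic energy between the separate, relaxed molecules of the two sides at ωB97X-D/def2-SVP//B3LYP-D3(BJ)/def2-SVP in the gas phase that comes to -26.2 kcal/mol. The last line is a reaction energy in electronic energy between the separate, relaxed molecules of the two sides at ωB97X-D/def2-TZVP//B3LYP-D3(BJ)/def2-SVP in the gas phase that comes to -17.5 kcal/mol.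

We return to the barriers and set each level against the level of the optimisation, in the same order. Opening the list again, going from B3LYP-D3(BJ)/def2-SVP to M06-2X/6-31G(d)//B3LYP-D3(BJ)/def2-SVP, in electronic energy in the gas phase, raises the barrier, counted from the separated molecules, by 2.5 kcal/mol. Next on the board, going from B3LYP-D3(BJ)/def2-SVP to M06-2X/def2-TZVP//B3LYP-D3(BJ)/def2-SVP, in electronic energy in the gas phase, raises the barrier, counted from the separated molecules, by 7.7 kcal/mol. With the other functional, going from B3LYP-D3(BJ)/def2-SVP to ωB97X-D/def2-SVP//B3LYP-D3(BJ)/def2-SVP, in electronic energy in the gas phase, raises the barrier, counted from the separated molecules, by 1.8 kcal/mol. And at the end of the list, going from B3LYP-D3(BJ)/def2-SVP to ωB97X-D/def2-TZVP//B3LYP-D3(BJ)/def2-SVP, in electronic energy in the gas phase, raises the barrier, counted from the separated molecules, by 5.9 kcal/mol.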